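`CO[C:4]1=[CH:1][CH:8]=[CH:6][C@@H:5]1[SiH3:2]>>CO[C:4]1([SiH3:2])[CH:1]=[CH:8][CH:6]=[CH:5]1`

`c1ccc(C[C:4]2=[CH:1][CH:8]=[CH:6][C@@H:5]2[SiH3:2])cc1>>c1ccc(C[C:4]2([SiH3:2])[CH:5]=[CH:6][CH:8]=[CH:1]2)cc1`

Taken from left to right as drawn, the one reaction is a [1,5]-sigmatropic shift of a silyl group around a cyclopentadiene ring and so is the other.

Same in both: a five-membered carbon ring, with C4, C1, C8, C6 and C5 in that order around it, and a silyl group whose silicon is labelled Si2. The left-hand side of the methoxy member is a cyclopentadiene whose saturated ring carbon, C5, carries Si2 and a hydrogen; the left-hand side of the benzyl member has that same arrangement at C5. On the right-hand side of each member, the saturated ring carbon is C4, and it carries Si2. C5 is now a doubly bonded ring carbon with its hydrogen. Bond by bond, for both members: Si2-C4 is the new bond, and Si2-C5 is lost. C5-C6 rises to a double bond, and C1-C8 rises to a double bond. C4-C1 drops to a single bond, and C8-C6 drops to a single bond.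

The one group that changes from member to member is the substituent on C4: a methoxy group, bound through its oxygen, or a benzyl group, bound through its methylene carbon. On the left-hand side it stands on C4, an atom whose bonds change, next to C5, the carbon holding Si2. On the right-hand side it stands on the very carbon that holds Si2.

The same structures, those optimised at B3LYP-D3(BJ)/def2-SVP, are used at both levels; both reaction energies are defined alike: the difference between the reactant and the product, each at its lowest located minimum, with the left-hand side subtracted; neither the kind of energy nor the medium changes: each number is an electronic reaction energy in the gas phase; which member has the lower, that is the more negative, reaction energy is said only for differences above 1.0 kcal/mol.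

The methoxy member's reaction energy at B3LYP-D3(BJ)/def2-SVP amounts to 14.8 kcal/mol, the benzyl member's to 3.8 kcal/mol: the benzyl member is lower in reaction energy by 11.0 kcal/mol.

For the reaction energy at ωB97M-V/def2-TZVP the calculation returns 14.1 kcal/mol for the methoxy member and 3.6 kcal/mol for the benzyl member: the benzyl member is lower in reaction energy by 10.5 kcal/mol.

On paper, the benzyl member's reaction forwards and the methoxy member's backwards add up to an exchange, whose energy is the benzyl member's reaction energy less the methoxy member's.

The step from B3LYP-D3(BJ)/def2-SVP to ωB97M-V/def2-TZVP changes the reaction energy of the methoxy member by -0.7 kcal/mol and that of the benzyl member by -0.2 kcal/mol; with its sign, the difference is -11.0 kcal/mol before and -10.5 kcal/mol after the change, 0.5 kcal/mol apart.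

The count for this class covers 132 pairs built from 107 reactions: signs aside, the median is 0.9 kcal/mol for a reaction energy's shift and 0.9 kcal/mol for a difference's change, and 1.6 kcal/mol bounds the change in eight pairs out of ten; 112 pairs can be ranked at B3LYP-D3(BJ)/def2-SVP, and at ωB97M-V/def2-TZVP the ranking is unchanged in 106, reversed in none and lost, as too close, in 6; that count includes this pair.

For one more pair from the class, no correction is applied: the difference at B3LYP-D3(BJ)/def2-SVP is taken over at ωB97M-V/def2-TZVP, and eight times out of ten that misses by 1.6 kcal/mol or less; of the 112 ranked pairs the ranking survives in 106; single reaction energies are shifted no more than differences in this class: 0.9 kcal/mol against 0.9 kcal/mol in the median; agreement between the two settings is counted; the accuracy of either level is a separate matter.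

In this pair the difference changes by 0.5 kcal/mol, within the rule's 1.6 kcal/mol; the ranking is the same both times: the benzyl member lies lower at B3LYP-D3(BJ)/def2-SVP and at ωB97M-V/def2-TZVP.

How often such an estimate holds was counted on some computed cases of the class; for further cases it may hold less often.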